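Student: Which bonds change in `C[C:3]1=[C:4](C2CCC2)[C@H:9]2CC[C@@H:6]1[C:5]2=[O:2]>>C[C:3]1=[CH:6]CC[CH:9]=[C:4]1C1CCC1.[C-:5]#[O+:2]`, and what can be said of its barrier?

Tutor: Two bonds have to break, C9-C5 and C6-C5, and no bond forms between atoms that were apart. As drawn, from left to right, this step is a cheletropic loss of carbon monoxide from a cyclic ketone to a diene. Start with the reactant, a bicyclic ketone. Its six-membered ring runs through C3, C4, C9, two methylene carbons and C6. C5, the carbonyl carbon, is a one-atom bridge between C9 and C6, and it carries a double bond to O2. C9 and C6 are the bridgeheads, and each bears one hydrogen. C3 and C4 share a double bond in the reactant; C3 bears a methyl group and C4 a cyclobutyl group. In the product, C3-C4 drops to a single bond, C9-C4 rises to a double bond, and C3-C6 rises to a double bond. The hydrocarbon product is a cyclohexadiene in which C3-C4 stands between the two double bonds. The other product is carbon monoxide, with C5 triple-bonded to O2, a formal negative charge on C5 and a formal positive charge on O2.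

The geometries are those optimised in the gas phase, and a solvent model enters by single-point energies on them; a barrier is counted from the reactant at its lowest located minimum; every barrier here is an electronic energy at B3LYP-D3(BJ)/def2-SVP. This step's barrier stands at 36.7 kcal/mol in the gas phase and at 37.8 kcal/mol in a conductor-like polarizable continuum model of toluene: the change of medium shifts the barrier by +1.1 kcal/mol. In the class as counted, 453 steps, the barrier shifts by a median of +1.1 kcal/mol, in eight of ten steps by +0.6 kcal/mol to +1.4 kcal/mol; this step, itself counted, lies within that span. For a further step that belongs to this class, the estimate of the barrier in the conductor-like model of toluene is the value in the gas phase plus 1.1 kcal/mol, in most cases within 0.5 kcal/mol, the span's greatest distance from the median; the margin is as wide as the shift scatters in the class and says nothing of a model's accuracy. Put to this step, the rule gives 36.7 kcal/mol plus 1.1 kcal/mol, or 37.8 kcal/mol: to the tenth the barrier computed in the conductor-like model of toluene; the barrier in the gas phase, left as it is, lies 1.1 kcal/mol from the value computed in the conductor-like model of toluene.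

How often such an estimate holds was counted on some computed cases of the class; for further cases it may hold less often.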